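`C[C@@H:6]([CH:5]=O)/[C:4](N)=[CH:7]/N`

The bonds that change lie in a ring of four reacting atoms, C4, C5, C6 and C7. In the reactant `C[C@@H:6]([CH:5]=O)/[C:4](N)=[CH:7]/N` the carbon C6 carries a methyl group, a hydrogen, the aldehyde carbon C5 and the alkene carbon C4. C4 bears an amino group and is doubly bonded to C7, which bears the second amino group. In the product `C[C@@H:6]1[C@@H:7](N)[C@:4]1(N)[CH:5]=O` the carbons C4, C6 and C7 make up a three-membered ring, and the aldehyde group stands on C4.

Reading one structure against the other gives the list of changes. C6-C7 forms and closes the small ring. C4-C5 forms, which attaches the aldehyde carbon to its new neighbour. C6-C5 breaks, which releases that carbon from its old one. C4-C7 drops to a single bond. The aldehyde group therefore migrates from C6 to C4, and the carbon it leaves binds to the other end of the former double bond.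

The drawn structures leave several things open. Where do the atoms stand at the beginning of the stretch in which the bonds change, and what is the energy there? Does the old bond of the aldehyde carbon give way along with the two new bonds, or in some other order? Where on the path does the transition state lie, and how high is it?

Two conventions are needed to follow the path: bond orders are Wiberg bond orders in the IAO basis, and energies are given in electronic energy at B3LYP-D3(BJ)/def2-SVP in the gas phase, unless something else is named, and a barrier is counted from the minimum at the reactant end of the path.

The thing to look at near the reactant end is the aldehyde carbon C5, with its distance to C4 set against its distance to C6; the gap between C6 and C7 belongs to the same view. The calculation finds that at 1% of the stretch of the path in which the bonds change the electronic energy at B3LYP-D3(BJ)/def2-SVP in the gas phase is 34.0 kcal/mol above the minimum at the reactant end of the path, with C6-C7 at 2.37 Å (bond order 0.04), C4-C5 at 2.02 Å (0.22), C6-C5 at 1.46 Å (1.02).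

The next place to inspect is the middle of the stretch. The same three distances are read again, and with them the bond orders of the two bonds that C5 holds to the carbon skeleton. In the computed path, at 49% of that stretch the energy is 59.1 kcal/mol, with C6-C7 at 1.97 Å (bond order 0.58), C4-C5 at 1.58 Å (0.82), C6-C5 at 1.58 Å (0.84).

The position of the saddle point is the next question. On the same scale, the transition state lies at 37% of the stretch of the path in which the bonds change. A measure of how the bonds stand there is also available: judged by how far the bond changes have come, the transition state is early.

The question of sequence concerns the breaking bond against each of the forming ones. For the migrating aldehyde carbon, along the path C4-C5 changes before C6-C5. For the carbon C6, which exchanges one partner for another, along the path C6-C5 lags behind C6-C7. The places where the changes are halfway done give this a scale: C4-C5 reaches half of its change at 22% of the stretch of the path in which the bonds change, and C6-C5 reaches half of its change at 80% of that stretch.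

There remains the height of the climb. The top of the path corresponds to a barrier of 61.9 kcal/mol in electronic energy above the minimum at the reactant end of the path at B3LYP-D3(BJ)/def2-SVP in the gas phase. A single-point energy on the same geometries yields a barrier of 61.7 kcal/mol in electronic energy above the minimum at the reactant end of the path at ωB97M-V/def2-TZVP//B3LYP-D3(BJ)/def2-SVP in the gas phase.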